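On seeing `C/N=N/C(C)C` set beside `C[CH-]/[N+](C)=N/C`, the forecaster thought of a shift of a methyl group from a carbon to the neighbouring nitrogen. The drawn structures show what has to happen. In the labelled reactant `C/[N:5]=[N:7]/[CH:1](C)[CH3:8]`, C8 is one of the two methyl carbons on C1, and C1 is joined to the azo nitrogen N7, which is doubly bonded to N5. C1-C8 breaks and C8-N7 forms, so the methyl group moves by one position along the chain. The labelled product `C/[N:5]=[N+:7](\[CH3:8])[CH-:1]C` carries a formal negative charge on C1 and a formal positive charge on N7, whereas the reactant is drawn without any formal charge.

The forecaster reasoned that the electron pair of the breaking bond would stay on C1. It reasoned, mistakenly, that nothing in the reactant would stabilise the charge-separated product, since the anionic carbon would have only alkyl neighbours and the positive nitrogen should find no partner to soften it; in fact C1 is bonded to the positive N7, and the product is an azomethine imine whose negative charge is shared between C1 and N5. The forecaster concluded that the product should lie high above the neutral azo compound, and that the transition state should therefore come late and look like the product. The forecaster pictured the methyl group bridging C1 and N7 with partial bonds to both. It thought that methyl should be a poor migrating group, and, mistakenly, that the lone pair on nitrogen would be tied up in the azo unit; that pair lies in the plane of the unit and takes no part in the π bond. From a high-lying product and a transition state close to it, the forecaster inferred that the barrier should be very large. At such a saddle point the breaking bond was expected to be well stretched, and the forming bond was expected to be already fairly short.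

Geometry comes before energy. The optimised saddle point has C1, N7 and C8 in a three-membered ring, with N5 outside it, and the vibrational analysis yields a single imaginary frequency of 667i cm-1. For the bond being made, the calculation places C8-N7 at 1.92 Å at the transition state, against C8-N7 at 1.48 Å at the product end of the path. On this distance, the blind forecast of 1.95 Å for C8-N7 at the transition state is 0.03 Å longer than the calculated value and counts as a hit. The bond being given up starts with C1-C8 at 1.53 Å at the reactant end of the path and is found with C1-C8 at 2.16 Å at the transition state. The forecast of 2.15 Å for C1-C8 is 0.01 Å shorter than the calculated value and counts as a hit.

How far along the path does this structure stand? A word on the analysis is needed here: the charges are IAO charges and the bond orders are of Wiberg's kind, in the IAO basis. The two bonds of the shift show a C8-N7 bond order of 0.45 at the transition state and a C1-C8 bond order of 0.38. Set against their whole change, C8-N7 stands at 46% of its change in bond order, and C1-C8 stands at 62% of its change in bond order. The bonds that are drawn alike in reactant and product and change only their computed order show a C1-N7 bond order of 1.31 and an N7-N5 bond order of 1.52. Over the pair of the shift, on average the two forming and breaking bonds stand at 54% of their change in bond order. As to the place of the saddle point, the blind forecast that the transition state would be late does not hold: the saddle point is central. The path itself has a simple form: the path runs in one stage.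

The energies remain, and their convention is this: unless something else is named, an energy here is an electronic energy at B3LYP-D3(BJ)/def2-SVP in the gas phase, and a barrier is counted from the minimum at the reactant end of the path. The two ends of the path are separated by a reaction energy in electronic energy between the minima at the two ends of the path at B3LYP-D3(BJ)/def2-SVP in the gas phase that comes to 24.1 kcal/mol. Single points on the same geometries give a barrier of 77.4 kcal/mol in electronic energy above the minimum at the reactant end of the path at M06-2X/def2-TZVP//B3LYP-D3(BJ)/def2-SVP in the gas phase. A second such evaluation gives a barrier of 78.7 kcal/mol in electronic energy above the minimum at the reactant end of the path at ωB97M-V/def2-TZVP//B3LYP-D3(BJ)/def2-SVP in the gas phase. With the method of the geometry itself, the shift has a barrier of 73.3 kcal/mol in electronic energy above the minimum at the reactant end of the path at B3LYP-D3(BJ)/def2-SVP in the gas phase. For this height, the blind forecast of 75.0 kcal/mol for the barrier in electronic energy above the minimum at the reactant end of the path at B3LYP-D3(BJ)/def2-SVP in the gas phase lies 1.7 kcal/mol over the calculated value and counts as a hit.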